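I start from the drawing: `CC[N+:4](=[CH2:8])[O-:5].FC(F)(F)[N:6]=[CH2:7]>>CC[N:4]1[CH2:8][CH2:7][N:6](C(F)(F)F)[O:5]1`. Two bonds have to form, C8-C7 and O5-N6. C8-N4 drops to a single bond. C7-N6 drops to a single bond. The step drawn here, read from left to right, is a 1,3-dipolar cycloaddition of a nitrone to an imine. This way round is computed here as a rival to the other one; whether partners of these two kinds take it in an experiment is not said here.

I sort the atoms next. Partner A is `[CH2:8]=[N+:4]([O-:5])CC`, which bears N4, O5 and C8, and partner B is `[CH2:7]=[N:6]C(F)(F)F`, which bears N6 and C7. N4 carries the ethyl group and a formal positive charge. O5 carries a formal negative charge. N6 carries the trifluoromethyl group. C7 and C8 are both methylene ends. The product is a ring of five atoms.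

Now my questions. Do the two bonds form in one stage, or through an intermediate? Which of them comes first? Where on the path does the transition state lie? How high is it?

I take the geometry now. At the transition state the reacting atoms form a ring of five atoms, and the arrangement is endo. The optimised structure has C8-C7 at 1.87 Å and O5-N6 at 2.38 Å at the transition state. For comparison, I note a C8-C7 distance of 1.55 Å at the product end of the path and an O5-N6 distance of 1.48 Å.

Lengths alone leave me short, so I turn to bond orders, and bond orders are Wiberg bond orders in the IAO basis and charges are IAO charges, at B3LYP-D3(BJ)/def2-SVP. The forming bonds show a C8-C7 bond order of 0.58 at the transition state and an O5-N6 bond order of 0.23. The bonds already present show a C8-N4 bond order of 1.24, a C7-N6 bond order of 1.41 and an N4-O5 bond order of 1.41. C8-C7 has made 59% of its change in bond order, and O5-N6 has made 24% of its change in bond order. Along the path C8-C7 changes before O5-N6. That settles my sequence question. Along the path the bonds change in one stage. The transition state is central.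

On to the energy. Unless something else is named, an energy here is an electronic energy at ωB97X-D/def2-TZVP on geometries from B3LYP-D3(BJ)/def2-SVP in the gas phase, and a barrier is counted from the complex of the two partners. For the climb, the calculation arrives at a barrier in electronic energy above the complex of the two partners at ωB97X-D/def2-TZVP//B3LYP-D3(BJ)/def2-SVP in the gas phase that comes to 21.8 kcal/mol.

What does it cost to bend each partner into shape? The electronic distortion energy of partner B at B3LYP-D3(BJ)/def2-SVP in the gas phase, 16.7 kcal/mol, is larger than that of partner A, 15.0 kcal/mol. Against that cost stands an electronic interaction energy of -24.5 kcal/mol between the two distorted partners at the transition state at B3LYP-D3(BJ)/def2-SVP in the gas phase.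

Which frontier orbital pairing lies closer? The gap from the HOMO of partner A to the LUMO of partner B at B3LYP-D3(BJ)/def2-SVP, 4.4 eV, is smaller than the gap from the HOMO of partner B to the LUMO of partner A at B3LYP-D3(BJ)/def2-SVP, 7.7 eV. I check the charges on two reacting atoms as well. O5 starts with a charge of -0.51 e on O5 at the reactant end of the path and then carries a charge of -0.33 e on O5 at the transition state. C7 starts with a charge of -0.03 e on C7 at the reactant end of the path and then carries a charge of -0.12 e on C7 at the transition state.

One question is left: where does the step end? I land on a reaction energy in electronic energy between the minima at the two ends of the path at ωB97X-D/def2-TZVP//B3LYP-D3(BJ)/def2-SVP in the gas phase that comes to 7.2 kcal/mol.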